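What could the forecaster see? It had the structures, the bonds that change, the level and the medium. It had no number from the calculation. I start with the same drawing: `N#Cc1ccc([C@@H:2]2[CH:5]=[CH:9][CH2:3][O:4][S@@:6]2=O)cc1>>N#Cc1ccc(/[CH:2]=[CH:5]/[CH:9]=[CH2:3])cc1.O=[S:6]=[O:4]`. The step drawn here, read from left to right, is a retro-hetero-Diels-Alder loss of sulfur dioxide from a sultine to a diene.

I walk round the ring. C2 carries the aryl ring with its cyano group and is bonded to S6. S6 is bonded to O4 and holds a second oxygen outside the ring. O4 is bonded to C3, a methylene end. C3 is bonded to C9. C9 is double-bonded to C5, and C5 is bonded to C2. That makes a ring of six atoms. Two bonds break: C2-S6 and C3-O4. C2-C5 rises to a double bond, and C9-C3 does too. C5-C9 drops to a single bond. O4-S6 rises to a double bond, and sulfur dioxide leaves.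

Now the forecaster's reasoning. The forecaster reasoned that the benzylic C2-S6 bond should be long and weak. It expected C3-O4 to be a short, strong bond to a primary carbon. The forecaster concluded that C2-S6 should stretch considerably further at the transition state than C3-O4. It guessed a length for each of the two. The forecaster thought that growing conjugation between the aryl ring and C2-C5 should help the transition state. It argued that a ring of this kind should be fragile. It reasoned that losing a small gaseous molecule should give a strong entropic push. From these points it guessed a free-energy barrier. It pictured a central transition state, like neither the reactant nor the diene.

Time for the calculation. Energies are given in free energy (low modes after Grimme, 1 atm) at M06-2X/def2-TZVP//B3LYP-D3(BJ)/def2-SVP in the gas phase, unless something else is named, and a barrier is counted from the reactant at its lowest located minimum. For the whole step I write down a reaction energy of -9.4 kcal/mol in free energy (low modes after Grimme, 1 atm) between the separate, relaxed molecules of the two sides at M06-2X/def2-TZVP//B3LYP-D3(BJ)/def2-SVP in the gas phase. How high is the climb? The calculation gives a barrier in free energy (low modes after Grimme, 1 atm) above the reactant at its lowest located minimum at M06-2X/def2-TZVP//B3LYP-D3(BJ)/def2-SVP in the gas phase that comes to 21.6 kcal/mol. The blind forecast of 21.0 kcal/mol for the barrier in free energy (low modes after Grimme, 1 atm) above the reactant at its lowest located minimum at M06-2X/def2-TZVP//B3LYP-D3(BJ)/def2-SVP in the gas phase lies 0.6 kcal/mol under the calculated value and counts as a hit.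

Now the bonds. The bond orders are of Wiberg's kind, in the IAO basis and the charges are IAO charges, at B3LYP-D3(BJ)/def2-SVP. The saddle point has a single imaginary frequency of 422i cm-1, and the path runs in one stage. I look at the motion in that mode. Of the stretching of the two breaking bonds in the imaginary mode, C2-S6 makes up 13%. Of the stretching of the two breaking bonds in the imaginary mode, C3-O4 makes up 87%.

I take the carbon-sulfur bond at C2. The optimised structures have C2-S6 measuring 1.90 Å at the reactant end of the path and C2-S6 measuring 2.39 Å at the transition state. The forecast of 2.45 Å for C2-S6 is 0.06 Å longer than the calculated value and counts as a hit.

Now the carbon-oxygen bond at C3. The same structures have C3-O4 measuring 1.43 Å at the reactant end of the path and C3-O4 measuring 1.89 Å at the transition state. The forecast of 1.98 Å for C3-O4 is 0.09 Å longer than the calculated value and counts as a hit.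

I stay at the saddle point and read the other ring bonds. The carbon chain has a C2-C5 bond order of 1.34, a C9-C3 bond order of 1.36 and a C5-C9 bond order of 1.48. The sulfur and the ring oxygen share an O4-S6 bond order of 1.09. Then the two breaking bonds. The bond order of C3-O4 at the transition state, 0.46, is larger than that of C2-S6, 0.33.

Charges next, each atom at both ends of the comparison. I note O4 with a charge of -0.56 e at the reactant end of the path and O4 with a charge of -0.66 e at the transition state. Beside them I set S6 with a charge of 1.24 e at the reactant end of the path and S6 with a charge of 1.23 e at the transition state.

How far have the breaking bonds come? C2-S6 has covered 60% of the way to its product bond order, and C3-O4 has covered 52% of the way to its product bond order. The two breaking bonds have made 56% of their change in bond order on average. On the place of the saddle point along the path, the blind forecast that the transition state would be central holds: the transition state is central.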